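Student: What can I read off this step, and how far can I carry its result to a further one?

Tutor: Start with the drawing, `COC(=O)[C@:4]12C[C@](C)([N+](=O)[O-])[C@H:3]([CH:8]=[N:9]1)[N:7]=[N:6]2>>COC(=O)[C:4]1=[N:9][CH:8]=[CH:3][C@@](C)([N+](=O)[O-])C1.[N:7]#[N:6]`, and look at what sits on the reacting atoms. C4 carries the methyl ester group and a ring methylene group, beside its bonds to N6 and N9. C3 carries a hydrogen and is joined to the ring carbon that bears a methyl group and a nitro group. That same carbon is bonded to the methylene group on its other side. C8 carries a hydrogen.

The step drawn here, read from left to right, is a retro-Diels-Alder loss of dinitrogen from the bicyclic adduct of an azine and an alkene.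

On the left stands a single molecule, a cage with C3 and C4 as its bridgehead atoms. Three bridges of two atoms each link them: N6 with N7, N9 with C8, and the methylene carbon with the carbon bearing the methyl and nitro groups. On the right stand two molecules: dinitrogen, made of N6 and N7, and a six-membered ring with N9 as its one nitrogen atom. Two bonds break: C4-N6 and N7-C3. The product side holds no bond between atoms that were apart on the left. The N6-N7 bond rises to a triple bond. C4-N9 rises to a double bond, C3-C8 rises to a double bond, and C8-N9 drops to a single bond. In the new ring, the ester group stands on doubly bonded C4, and the carbon with the methyl and nitro groups stands beside doubly bonded C3.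

The energies are electronic, in the gas phase; reaction energies are differences between the separate, relaxed molecules of the two sides; the two levels differ in how the energy is computed, not in the structures: the geometries are those of B3LYP-D3(BJ)/def2-SVP.

For this step the calculation gives a reaction energy of -41.2 kcal/mol at B3LYP/def2-SVP and of -35.0 kcal/mol at B3LYP-D3(BJ)/def2-SVP: a shift of +6.2 kcal/mol.

Within the class, over 538 counted steps, the same change of level shifts the reaction energy by +5.4 kcal/mol in the median, by +4.8 kcal/mol to +5.9 kcal/mol in eight of ten; this step, one of those counted, lies over that span.

As to a further step of the class, add 5.4 kcal/mol to the value at B3LYP/def2-SVP, and the result estimates that step's reaction energy at B3LYP-D3(BJ)/def2-SVP, allowing 0.6 kcal/mol, as far as that span reaches from the median; the margin tells how well the one level can stand in for the other in this class, not how accurate either is.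

This step by the rule: -41.2 kcal/mol plus 5.4 kcal/mol comes to -35.8 kcal/mol; the value computed at B3LYP-D3(BJ)/def2-SVP is -35.0 kcal/mol, 0.8 kcal/mol away, outside the margin.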